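I start with what the forecaster had in front of it. It had the drawn structures, the list of bonds that change, and the question. It had no energy, no length, no bond order. I put myself in the same place.

The reactant is `ON1C=CNN1`. I read it with its labels: `O[N:3]1[CH:2]=[CH:6][NH:5][NH:1]1`. It is a ring of five atoms as drawn. N3 carries the hydroxyl group. N3 is bonded to C2 and to N1. C2 is double-bonded to C6. C6 is bonded to N5, and N5 closes the ring at N1.

The products are `[CH:6]#[CH:2]` and `[H]/[N:5]=[NH+:1]/[N-:3]O`. Two ring bonds have to go. N3-C2 breaks. N5-C6 breaks. The two carbons leave as one fragment with a triple bond. The three nitrogens stay in one chain, drawn with a positive N1 and a negative N3.

Now the forecast. The forecaster reasoned that the ring gives up two sigma bonds and gets back too little in return. It expected the step to cost energy for that reason. The forecaster concluded that the transition state would look like the products and would be late. The forecaster argued that nothing in either fragment would ease the climb. The carbon pair has no substituent, and to the forecaster that meant no help from that side. The forecaster thought a negative charge on a nitrogen next to oxygen would be poorly placed. It reasoned that the hydroxyl group would make N3 a reluctant anion. That was the reasoning from which its figure for the barrier should be understood.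

On geometry, the forecaster pictured both breaking bonds as stretched. It expected N5-C6 to be the longer of the two. The forecaster reasoned that N5 would take up double-bond character toward N1 and so would let go of carbon more readily. It thought N3-C2 would stay tighter, since N3 would have to take on charge.

I commit to that picture and go to the calculation. Geometry comes ahead of energy. I begin where the ring still stands, with N3-C2 at 1.43 Å at the reactant end of the path and N5-C6 at 1.41 Å. At the saddle point the reacting atoms form a ring of five atoms. The optimised structure has N3-C2 at 2.18 Å at the transition state. For this bond, the forecast of 2.10 Å for N3-C2 came out 0.08 Å too short, which counts as a hit. Across the ring I find N5-C6 at 2.07 Å. The forecast of 2.25 Å for N5-C6 came out 0.18 Å too long. The guess that N5-C6 would be the longer of the two breaking bonds does not hold.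

How far have the bonds come? I need a convention for that: bond orders are Wiberg bond orders in the IAO basis and charges are IAO charges, at B3LYP-D3(BJ)/def2-SVP. With it in hand, N3-C2 has covered 67% of the way to its product bond order at the transition state, and N5-C6 has covered 65% of the way to its product bond order. The carbon pair stands as C2-C6 with a bond order of 2.54. On the position of the saddle point along the path, the blind forecast that the transition state would be late holds: this is a late transition state.

That leaves the height. One more convention: barriers are counted from the minimum at the reactant end of the path; unless something else is named they are given in electronic energy, in the gas phase, at ωB97M-V/def2-TZVP//B3LYP-D3(BJ)/def2-SVP. The end points of the path are set apart by a reaction energy in electronic energy between the minima at the two ends of the path at ωB97M-V/def2-TZVP//B3LYP-D3(BJ)/def2-SVP in the gas phase that comes to 44.5 kcal/mol. For the climb itself the calculation finds a barrier of 63.9 kcal/mol in electronic energy above the minimum at the reactant end of the path at ωB97M-V/def2-TZVP//B3LYP-D3(BJ)/def2-SVP in the gas phase. Against that number, the blind forecast of 42.0 kcal/mol for the barrier in electronic energy above the minimum at the reactant end of the path at ωB97M-V/def2-TZVP//B3LYP-D3(BJ)/def2-SVP in the gas phase came out 21.9 kcal/mol too low.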